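`CC[C:7](C(=O)OC)=[N+:5]=[N-:4].C[C:8]#[CH:3]>>CC[C@@:7]1(C(=O)OC)[N:5]=[N:4][CH:3]=[C:8]1C`

`CC[C:7](C(=O)OC)=[N+:5]=[N-:4].Br[C:8]#[CH:3]>>CC[C@@:7]1(C(=O)OC)[N:5]=[N:4][CH:3]=[C:8]1Br`

The two reactions shown share their class: either one, taken from left to right as drawn, is a 1,3-dipolar cycloaddition of a diazo compound to an alkyne.

The methyl member and the bromo member start from the same diazo compound, `CC[C:7](=[N+:5]=[N-:4])C(=O)OC`, in which C7 carries an ethyl group and an ester group and is bonded to N5, which is bonded to N4. The partner on the left-hand side is an alkyne with the triple bond C8-C3, and C3 carries a hydrogen atom: `[CH:3]#[C:8]C` in the methyl member, `[CH:3]#[C:8]Br` in the bromo member. The right-hand side of each reaction is a single molecule with a five-membered ring of C7, N5, N4, C3 and C8. Two bonds form, C7-C8 and N4-C3, and these close the ring. C7-N5 drops to a single bond. C8-C3 is triple on the left-hand side and double on the right-hand side. The positive formal charge on N5 and the negative one on N4 are gone on the right-hand side. The one group changed is the substituent on C8: a methyl group in the methyl member, a bromine atom in the bromo member. It stands on an atom whose bonds change, on each side: on the alkyne carbon C8 on the left-hand side, and on the ring carbon C8, bonded to C7 and C3, on the right-hand side.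

Reaction energies are ranked with their signs, the more negative being the lower, and not ranked at 1.0 kcal/mol or less apart; the structures of reactants and products were optimised once, in the gas phase, and both media use them; a reaction energy is, for both members, the difference between the separate, relaxed molecules of the two sides, left-hand side subtracted from right-hand side; the level B3LYP-D3(BJ)/def2-SVP and electronic energy are common to the four reaction energies. The reaction energies in the gas phase are -45.4 kcal/mol (the methyl member) and -51.5 kcal/mol (the bromo member), so that the bromo member lies 6.1 kcal/mol lower. The methyl member's reaction energy in a conductor-like polarizable continuum model of toluene amounts to -45.9 kcal/mol, the bromo member's to -51.6 kcal/mol; the difference comes to 5.7 kcal/mol, and the lower value belongs to the bromo member. Run the bromo member's reaction forwards and the methyl member's backwards, on paper: the energy of that exchange is the bromo member's reaction energy less the methyl member's. From the gas phase to the conductor-like model of toluene, -0.5 kcal/mol is the shift of the methyl member's reaction energy and -0.1 kcal/mol that of the bromo member's; the difference reads -6.1 kcal/mol in the gas phase and -5.7 kcal/mol in the conductor-like model of toluene and so changes by 0.4 kcal/mol. From 491 reactions of this class 566 pairs were formed and counted: one reaction energy shifts by 0.5 kcal/mol and a pair's difference by 0.3 kcal/mol (median sizes); in eight pairs out of ten the difference changes by 0.8 kcal/mol at most; for the 448 pairs that can be ranked in the gas phase, the ranking in the conductor-like model of toluene is the same in 416, reversed in none and too close to call in 32; this pair was itself counted for the class. For one more pair from the class, no correction is applied: the difference in the gas phase is taken over in the conductor-like model of toluene, and eight times out of ten that misses by 0.8 kcal/mol or less; in 416 of the 448 ranked pairs the lower member stays the same; single reaction energies are shifted more, but less than twice as much: 0.5 kcal/mol against 0.3 kcal/mol in the median; whether the continuum model is right in itself, these counts do not say. This pair: a change of 0.4 kcal/mol in the difference, within the 0.8 kcal/mol that covers eight pairs in ten; the ranking is the same both times: the bromo member lies lower in the gas phase and in the conductor-like model of toluene.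

How often such an estimate holds was counted on some computed cases of the class; for further cases it may hold less often.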